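`C/[N:8]=[C:5](N)\[C:9](N)=[CH:4]/C`

What stays the same in both reactions has to be settled before anything is asked about the change. In each, a chain of four atoms, N8, C5, C9 and C4, closes on itself to a ring of four atoms. N8 carries a methyl group, C5 an amino group, C4 a methyl group and a hydrogen. The bond C4-N8 forms. C9-C4 drops to a single bond, C5-C9 rises to a double bond, and C5-N8 drops to a single bond. All four reacting atoms end up in the ring.

The one thing that varies is the group on C9. In the amino member, `C/[N:8]=[C:5](N)\[C:9](N)=[CH:4]/C>>C[N:8]1[C:5](N)=[C:9](N)[CH:4]1C`, C9 bears a second amino group; in the hydrogen member, `C/[N:8]=[C:5](N)\[CH:9]=[CH:4]/C>>C[N:8]1[CH:4](C)[CH:9]=[C:5]1N`, it bears a hydrogen. C9 takes no part in the new bond itself. It stands next to C4, one end of that bond, and it belongs to two of the bonds whose order changes.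

What has to be known, then? How high is the climb in each member, and does the group on C9 shift it? How close have C4 and N8 come at the top of the path? Where does the step end?

An energy means nothing until its convention is fixed: barriers are counted from the minimum at the reactant end of the path; unless something else is named they are given in electronic energy, in the gas phase, at ωB97M-V/def2-TZVP//B3LYP-D3(BJ)/def2-SVP. With that in place, the calculation gives the answer on the climb: the barrier in electronic energy above the minimum at the reactant end of the path at ωB97M-V/def2-TZVP//B3LYP-D3(BJ)/def2-SVP in the gas phase of the amino member and that of the hydrogen member lie 0.4 kcal/mol apart, which counts as about the same.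

Next, where along the path does the top lie? According to the calculation, the transition state is central in both members.

The group stands beside C4. The new bond C4-N8 is the one to ask about. How long is it at the top of the path in each member? The calculation finds that C4-N8 at the transition state of the hydrogen member, 2.17 Å, is longer than that bond at the transition state of the amino member, 2.13 Å.

Then the far end of the step. What does the closed ring cost against the open chain? In the calculation, the reaction energy in electronic energy between the minima at the two ends of the path at ωB97M-V/def2-TZVP//B3LYP-D3(BJ)/def2-SVP in the gas phase for the hydrogen member, 17.7 kcal/mol, is lower than that for the amino member, 20.6 kcal/mol.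

One check remains for a sceptic: what do the climbs look like when the energy is taken from the method that also supplied the geometries? For the first of the two the calculation gives a 61.1 kcal/mol barrier in electronic energy above the minimum at the reactant end of the path at B3LYP-D3(BJ)/def2-SVP in the gas phase for the amino member. For the other it gives a 60.5 kcal/mol barrier in electronic energy above the minimum at the reactant end of the path at B3LYP-D3(BJ)/def2-SVP in the gas phase for the hydrogen member.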